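`FC(F)(F)OC[C@@:8]1([Cl:1])[N:7]=[N:5]1>>FC(F)(F)OC[C:8][Cl:1].[N:7]#[N:5]`

`FC(F)C[C@:8]1([Cl:1])[N:7]=[N:5]1>>FC(F)C[C:8][Cl:1].[N:7]#[N:5]`

As drawn, from left to right, either reaction is a loss of dinitrogen from a diazirine to a carbene.

The two reactants differ in one group: the trifluoromethoxy member carries a trifluoromethoxy group where the difluoromethyl member carries a difluoromethyl group. Each molecule is a diazirine, a three-membered ring of one carbon and two nitrogens with a double bond between the nitrogens. The ring carbon C8 bears Cl1 and a methylene carbon, and the ring nitrogens are N5 and N7. In the trifluoromethoxy member the methylene carbon is bonded to an oxygen, and that oxygen to a carbon with three fluorines. In the difluoromethyl member the methylene carbon is bonded directly to a carbon with two fluorines and one hydrogen. The changed group therefore stands on the methylene carbon, the neighbour of C8. No bond of the group or of the methylene carbon is made or broken. In both reactions two bonds break, C8-N7 and C8-N5, and no new bond forms as drawn. N7-N5, drawn double in the ring, is drawn triple in the dinitrogen product. The other product is the carbene, in which C8 is drawn with two substituents, Cl1 and the methylene carbon.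

Either member's barrier starts from the reactant at its lowest located minimum; the energies at both levels rest on the geometries optimised at B3LYP-D3(BJ)/def2-SVP; gaps of 1.0 kcal/mol or less are left uncalled; electronic energy and the gas phase apply to every barrier here.

The trifluoromethoxy member comes to a barrier of 32.3 kcal/mol at B3LYP/def2-SVP, the difluoromethyl member to one of 35.2 kcal/mol; between the two lies a gap of 2.9 kcal/mol, the trifluoromethoxy member being the lower.

For the trifluoromethoxy member the barrier at B3LYP-D3(BJ)/def2-SVP is 31.8 kcal/mol, for the difluoromethyl member it is 34.7 kcal/mol: the two lie 2.9 kcal/mol apart, and the trifluoromethoxy member has the lower barrier.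

Going from B3LYP/def2-SVP to B3LYP-D3(BJ)/def2-SVP, the barrier of the trifluoromethoxy member moves by -0.5 kcal/mol, that of the difluoromethyl member by -0.5 kcal/mol; the gap, the difluoromethyl member's barrier less the trifluoromethoxy member's, stays at +2.9 kcal/mol: unchanged to the tenth.

Across 102 counted pairs of 78 reactions in this class, by size, the median move is 0.5 kcal/mol for a barrier and 0.4 kcal/mol for a gap, and eight gaps of ten move by 0.7 kcal/mol or less; where the gap is called at B3LYP/def2-SVP, in 61 pairs, the order holds at B3LYP-D3(BJ)/def2-SVP in 55, turns in none and is too close to call in 6; this pair is among those counted.

With a further pair of the class in view, the gap at B3LYP/def2-SVP stands for the gap at B3LYP-D3(BJ)/def2-SVP, give or take 0.7 kcal/mol in eight cases of ten; against a gap's 0.4 kcal/mol, a barrier's own median move is 0.5 kcal/mol: more, but not twice as much; how true either level is lies outside these numbers.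

This pair's gap moves by 0.0 kcal/mol, within the allowance of 0.7 kcal/mol; the order of the two holds, with the trifluoromethoxy member the lower at B3LYP/def2-SVP as at B3LYP-D3(BJ)/def2-SVP.

How often such an estimate holds was counted on some computed cases of the class; for further cases it may hold less often.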